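Which groups sit on the reacting atoms? The step as drawn is `[H]/N=[C:7](/C)[CH:9](C)[C:4](O)=[O:6]>>[H]/N=[C:7](/C)[O:6]/[C:4](O)=[CH:9]\C`. C7 carries a methyl group and a nitrogen joined to it by a double bond, and that nitrogen bears one hydrogen. C9 carries a methyl group and one hydrogen, and it links C7 to C4. C4 carries a hydroxyl group and O6, the doubly bonded oxygen of a carboxylic acid group.

What has to change between the two sides? C7-O6 forms and C9-C7 breaks. C9-C4 rises to a double bond, and C4-O6 drops to a single bond. Each hydrogen stays on its atom as drawn, and each methyl group stays on its carbon. C7 leaves C9 and ends up on O6, with its methyl group and its nitrogen still attached. At the saddle point, the calculation has the reacting atoms C7, O6, C4 and C9 in a ring of four atoms.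

That saddle point and the minima on both sides were optimised at B3LYP-D3(BJ)/def2-SVP. Every other level here is a single point on those geometries. A sceptic asks what a barrier for this step is worth before its level is named. Which way does each other level shift the number, and by how much? How high is the barrier at each level? What separates the two minima at each level?

One convention has to be fixed: what follows is electronic energy at B3LYP-D3(BJ)/def2-SVP in the gas phase wherever nothing else is named, with each barrier counted from the minimum at the reactant end of the path.

The shifts come ahead of the heights. The level that keeps the basis set of the geometry's own level is the one to test to begin with. For that level, in electronic energy in the gas phase, the change from B3LYP-D3(BJ)/def2-SVP to B3LYP/def2-SVP//B3LYP-D3(BJ)/def2-SVP moves the barrier, counted from the minimum at the reactant end of the path, by 0.2 kcal/mol, which counts as about the same. What about a level with another functional and another basis set? Here, in electronic energy in the gas phase, the change from B3LYP-D3(BJ)/def2-SVP to M06-2X/def2-TZVP//B3LYP-D3(BJ)/def2-SVP raises the barrier, counted from the minimum at the reactant end of the path, by 3.0 kcal/mol. One level is left to check. For this one, in electronic energy in the gas phase, the change from B3LYP-D3(BJ)/def2-SVP to ωB97M-V/def2-TZVP//B3LYP-D3(BJ)/def2-SVP raises the barrier, counted from the minimum at the reactant end of the path, by 4.0 kcal/mol.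

A shift still leaves the height itself unstated, and the height is what a reader will quote. So what does each level give for this saddle point? In the calculation, with the saddle point and the minima on both sides kept as optimised at B3LYP-D3(BJ)/def2-SVP, the barrier in electronic energy above the minimum at the reactant end of the path in the gas phase comes to 71.1 kcal/mol at B3LYP-D3(BJ)/def2-SVP, 71.4 kcal/mol at B3LYP/def2-SVP, 74.1 kcal/mol at M06-2X/def2-TZVP and 75.1 kcal/mol at ωB97M-V/def2-TZVP.

The far end of the path is still open. What lies between the two minima, level by level? The calculation gives a 21.3 kcal/mol reaction energy in electronic energy between the minima at the two ends of the path at B3LYP-D3(BJ)/def2-SVP in the gas phase. Next in the same order stands a 19.5 kcal/mol reaction energy in electronic energy between the minima at the two ends of the path at B3LYP/def2-SVP//B3LYP-D3(BJ)/def2-SVP in the gas phase. Then comes a 19.6 kcal/mol reaction energy in electronic energy between the minima at the two ends of the path at M06-2X/def2-TZVP//B3LYP-D3(BJ)/def2-SVP in the gas phase. The remaining level brings a 22.2 kcal/mol reaction energy in electronic energy between the minima at the two ends of the path at ωB97M-V/def2-TZVP//B3LYP-D3(BJ)/def2-SVP in the gas phase.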